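How high is the barrier of this step, and how much does that height depend on the method behind it? Start with the groups on the reacting atoms, as drawn in `C[C:3]1([OH:4])CCC[CH2:5]1>>C[C:3](CCC[CH3:5])=[O:4]`. The reactant `C[C:3]1([OH:4])CCC[CH2:5]1` is a tertiary alcohol built on a five-membered carbon ring. C3 is the ring carbon that bears the alcohol group; it also carries a methyl group, and its two ring bonds complete its four neighbours, which leaves it without a hydrogen of its own. O4 bears H4, the hydroxyl hydrogen. C5 is a ring methylene bonded directly to C3, and its other ring neighbour is a further methylene. The rest of the ring is made up of three methylene groups in all, unlabelled, and the molecule is neutral. Its class: steps of two public data sets, computed anew, in which bonds between the same elements form, break and change their order in the same pattern. Now the step itself. H4 passes from oxygen to carbon: O4-H4 breaks and C5-H4 forms. In the same step C3-C5 breaks, and this opens the ring. C3-O4 rises to a double bond. Two bonds break here, and one forms. At the saddle point the reacting atoms C3, O4, H4 and C5 form a ring of four atoms. The methyl group on C3 and the three unlabelled methylene groups take part in none of these bond changes. What is new in the product `[CH3:5]CCC[C:3](C)=[O:4]` is a ketone at C3, which now bears an open chain in place of the ring, and C5, at the end of that chain, is a methyl group that carries H4. Barriers from the minimum at the reactant end of the path, in electronic energy, in the gas phase, on geometries optimised at B3LYP-D3(BJ)/def2-SVP. 79.7 kcal/mol at M06-2X/def2-TZVP, 79.9 kcal/mol at ωB97M-V/def2-TZVP: this step's barrier moves by +0.2 kcal/mol between the two. For that change the class's median is -0.3 kcal/mol over 194 steps computed alike; eight of ten lie between -1.2 kcal/mol and 0.0 kcal/mol; this step lies over the upper end of that span. Between M06-2X/def2-TZVP and ωB97M-V/def2-TZVP the class's median move is small, -0.3 kcal/mol: on a next step of this class computed alike it is the allowance that counts: 0.9 kcal/mol around the barrier at M06-2X/def2-TZVP with the median added, as in eight of ten or more of these steps. For this step too the sum came within the allowance: 79.4 kcal/mol, 0.5 kcal/mol from its barrier at ωB97M-V/def2-TZVP; the allowance is the longer of the span's two sides, so a step beyond the span's nearer end can still lie within the allowance; taken as it is, the barrier at M06-2X/def2-TZVP misses that at ωB97M-V/def2-TZVP by 0.2 kcal/mol; this step is one of the 194 steps counted.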